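Notes to self on the fragmentation of `CC(=O)C(C)(N)NC=O`. The forecaster thought of a cyclic fragmentation in one event, with the formyl hydrogen going over as a hydride to the ketone carbon. It reasoned that the formyl carbon would keep the electron pair of its bond to nitrogen, and that the nitrogen lone pair would push toward the neighbouring carbon.

What the drawing itself says is this. The labelled reaction is `C[C:8](=O)[C:9](C)(N)[NH:2][CH:1]=[O:3]>>[O+:3]#[C-:1].[H]/[N:2]=[C:9](\C)N.C[CH:8]=O`. One molecule gives three: `[C-:1]#[O+:3]`, `[H]/[N:2]=[C:9](\C)N` and `C[CH:8]=O`. C8-H1 forms. C1-H1 breaks, C9-C8 breaks and N2-C1 breaks. C9-N2 rises to a double bond, and C1-O3 rises to a triple bond. The reacting atoms H1, C1, N2, C9 and C8 make a ring of five atoms at the transition state.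

On the barrier, the forecaster argued that the second amino group on C9 should help the departing amidine, and that the ketone oxygen should make C8 ready to take up a hydride. It thought that carbon monoxide would leave easily. Against that, the forecaster held that several bonds would have to give at once in a bent hydrogen transfer. It expected these two sides to balance into its figure for the barrier.

On geometry, the forecaster expected C1-H1 to be clearly stretched, and it expected N2-C1 to be elongated and weakened without being cleaved. The forecaster concluded that the transition state would be central.

Now the calculated saddle point, geometry before energies. The calculation gives lengths of 1.31 Å for C8-H1 and 1.47 Å for C1-H1 and 2.29 Å for C9-C8 and 1.53 Å for N2-C1 at the transition state. For the two bonds to the moving hydrogen, C1-H1 at the transition state, 1.47 Å, is longer than C8-H1, 1.31 Å.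

A word on definitions: by bond order is meant the Wiberg bond order in the IAO basis, by charge the IAO charge, at B3LYP-D3(BJ)/def2-SVP on the data set's geometries. The calculation gives a C8-H1 bond order of 0.51 at the transition state and a C1-H1 bond order of 0.38. For the two skeletal bonds, the bond order of N2-C1 at the transition state, 0.90, is larger than that of C9-C8, 0.26. On how far each has come: C9-C8 has made 71% of its change in bond order at the transition state, and N2-C1 has made 26% of its change in bond order. For the hydrogen's two bonds: C1-H1 and C8-H1 are about equally far along at the transition state. Set against the bond to nitrogen: at the transition state, C1-H1 is further along than N2-C1. Over the whole set, the four forming and breaking bonds have made 52% of their change in bond order on average at the transition state. The calculation also gives a C9-N2 bond order of 1.22 and a C1-O3 bond order of 2.00. As for charges, it gives a charge of 0.10 e on H1 and a charge of -0.35 e on N2.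

Then the energies, with the convention noted once: unless something else is named, an energy here is an electronic energy at B3LYP-D3/TZVP in the gas phase, and a barrier is counted from the reactant as the data set optimised it on its own. The energies are the RGD1 data set's own, at B3LYP-D3/TZVP; the set assigned the saddle point to this reaction with a trained classifier and reports no path followed from it at a DFT level; bond orders and charges are ours, at B3LYP-D3(BJ)/def2-SVP on the data set's geometries. The calculation gives a 74.0 kcal/mol barrier in electronic energy at B3LYP-D3/TZVP in the gas phase (above the reactant as the data set optimised it on its own). Between the two sides it gives a reaction energy of 30.3 kcal/mol in electronic energy at B3LYP-D3/TZVP in the gas phase (between the molecules of the two sides, each as the data set optimised it on its own). For the back reaction it gives a 43.7 kcal/mol reverse barrier in electronic energy at B3LYP-D3/TZVP in the gas phase (above the separate products, each as the data set optimised it on its own).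

Verdicts, item by item. On the height: the blind forecast of 46.0 kcal/mol for the barrier in electronic energy at B3LYP-D3/TZVP in the gas phase (above the reactant as the data set optimised it on its own) came out 28.0 kcal/mol too low. On the hydrogen's old bond: the blind forecast of 1.35 Å for C1-H1 at the transition state came out 0.12 Å too short, which counts as a hit. On the bond to nitrogen: the forecast of 1.75 Å for N2-C1 came out 0.22 Å too long. On the position of the saddle point: the blind forecast that the transition state would be central holds: the saddle point is central.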